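Groups first, read straight off the drawing: `CC(=O)[C@:6](C)([CH3:5])[Se@:4](C)=[O:7]>>CC(=O)[C:6](C)=[CH2:5].C[Se:4][OH:7]`. As drawn, from left to right, this step is a selenoxide syn elimination.

The reactant, `CC(=O)C(C)(C)[Se@](C)=O`, is one molecule with all the action around C6. That carbon carries no hydrogen: it bears an acetyl group, a methyl group, the methyl carbon C5 and the selenium atom Se4. The ketone carbonyl stands directly next to C6, and none of its bonds is on the list of changes. Se4 has three partners: C6, a methyl group of its own and O7, joined to it by a double bond. C5 starts as a plain methyl carbon with three hydrogens, and H5 is the one that moves. Besides C5, the molecule has three methyl groups, one each on the acetyl carbonyl, C6 and Se4, and each of them keeps all its bonds.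

Now the connections. H5 is bonded to C5, O7 is bonded to Se4, and C5 and Se4 are both bonded to C6, so the chain of reacting atoms runs the former H5, C5, C6, Se4, O7. The two ends of that chain are the atoms that meet: H5-O7 forms and H5-C5 breaks, which takes the hydrogen from carbon to oxygen. C6-Se4 breaks as well, and this is the bond that parts the molecule in two. C5-C6 rises to a double bond, and Se4-O7 drops to a single bond. At the saddle point the reacting atoms form a ring of five atoms. What comes out is `[CH2:5]=[C:6](C)C(C)=O`, a ketone with C5 now a methylene end, and `C[Se:4][OH:7]`, in which O7 bears the former H5.

The geometries come from B3LYP-D3(BJ)/def2-SVP; the barriers, electronic energies in the gas phase, count from the reactant at its lowest located minimum. This step's barrier reads 15.1 kcal/mol at B3LYP/def2-SVP and 15.8 kcal/mol at B3LYP-D3(BJ)/def2-SVP, a move by +0.7 kcal/mol. Over 57 steps of the class, computed alike, that change has a median of +0.7 kcal/mol; its middle eight tenths run from +0.1 kcal/mol to +1.3 kcal/mol: this step lies inside that span. The barrier at B3LYP/def2-SVP with the class's median added came within 0.6 kcal/mol of the barrier at B3LYP-D3(BJ)/def2-SVP in eight of ten or more of these steps: allow for as much on a next step of the class. On this step itself 15.1 kcal/mol with the median added gives 15.8 kcal/mol, 0.0 kcal/mol from the 15.8 kcal/mol at B3LYP-D3(BJ)/def2-SVP: within that allowance; without the median added the miss is 0.7 kcal/mol; this step is one of the 57 steps counted. On the same geometries the more reliable ωB97M-V/def2-TZVP gives this step a barrier of 24.6 kcal/mol.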